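The bonds to account for in `Fc1c(F)c(F)c(/[N:3]=[CH:5]/[C:8]2=[C:2]([CH3:4])CCC2)c(F)c1F>>Fc1c(F)c(F)c([NH:3]/[CH:5]=[C:8]2/CCC[C:2]2=[CH2:4])c(F)c1F` are H4-N3, to be made, and H4-C4, to be broken. The step drawn here, read from left to right, is a [1,5] sigmatropic shift of hydrogen from a methyl group, cis to the imine carbon and facing the lone pair of nitrogen, to the nitrogen of a 1-azadiene, giving a dienamine.

The reactant `[CH3:4][C:2]1=[C:8](/[CH:5]=[N:3]/c2c(F)c(F)c(F)c(F)c2F)CCC1` is a substituted cyclopentene: a five-membered carbon ring with its one double bond between C2 and C8, and three unlabelled methylene carbons closing the loop. C2 carries the methyl group, C4, and H4 is one of the three hydrogens on C4. C8 carries the imine carbon C5, which bears one hydrogen and is double-bonded to N3. N3 carries a pentafluorophenyl ring and has no hydrogen in the reactant. The reacting chain runs N3, C5, C8, C2, C4, with H4 on C4.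

As drawn, C5-N3 drops to a single bond and C8-C5 rises to a double bond. C2-C8 drops to a single bond and C4-C2 rises to a double bond. The product `[CH2:4]=[C:2]1CCC/[C:8]1=[CH:5]/[NH:3]c1c(F)c(F)c(F)c(F)c1F` has two new exocyclic double bonds on the neighbouring ring carbons C2 and C8: C4 is now a terminal methylene group on C2, and C5 is the outer carbon of the double bond at C8. N3 now bears the former H4, C5 and the pentafluorophenyl ring.

On geometries from B3LYP-D3(BJ)/def2-SVP throughout: electronic energies in the gas phase, with barriers from the reactant at its lowest located minimum. The barrier of this step: 27.1 kcal/mol at B3LYP/def2-SVP; 26.2 kcal/mol at B3LYP-D3(BJ)/def2-SVP; the move, -0.9 kcal/mol. The moves of 193 steps computed alike in its class have the median -0.7 kcal/mol; between -1.4 kcal/mol and -0.4 kcal/mol fall eight of ten moves: this step lies inside that span. Take what B3LYP/def2-SVP gives for the barrier of a next step computed alike, add the class's median, and the result estimates the B3LYP-D3(BJ)/def2-SVP barrier within an allowance of 0.7 kcal/mol: in the class itself that held for eight of ten or more of the steps. Left as it stands, this step's 27.1 kcal/mol at B3LYP/def2-SVP lies 0.9 kcal/mol from its barrier at B3LYP-D3(BJ)/def2-SVP; adding the median gives 26.4 kcal/mol and leaves 0.2 kcal/mol: within the allowance. The 193 steps counted include this step.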